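`FC(F)(F)c1cccc(/[CH:9]=[CH:5]/[CH2:2][O:4][CH:8]=[CH2:1])c1`

C1-C9 forms and O4-C2 breaks in the step as drawn: `FC(F)(F)c1cccc(/[CH:9]=[CH:5]/[CH2:2][O:4][CH:8]=[CH2:1])c1>>FC(F)(F)c1cccc([C@@H:9]([CH2:1][CH:8]=[O:4])[CH:5]=[CH2:2])c1`.

Let us read the left side slowly. O4 carries two carbon arms. One is C8, double-bonded to C1 as a vinyl unit. The other is C2, a methylene joined to C5, with C5 double-bonded to C9. The benzene ring with its trifluoromethyl group stays on C9. C1 ends one arm and C9 ends the other, and these two ends are the atoms that join. In the same step C8-O4 rises to a double bond and C2-C5 rises to a double bond, while C1-C8 drops to a single bond and C5-C9 drops to a single bond. On the right we read an aldehyde at C8, a vinyl unit made of C5 and C2, and C9 bonded to C1, C5 and the benzene ring.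

The step drawn here, read from left to right, is a Claisen-type [3,3]-sigmatropic rearrangement of an allyl vinyl or allyl aryl ether, sulfide or amine.

We take the saddle point and the minima on both sides as optimised at B3LYP-D3(BJ)/def2-SVP in the gas phase. At the saddle point the reacting atoms form a ring of six atoms, lying roughly as in the chair form of cyclohexane. Every other level we use is a single point on those same structures. Two questions go on the board. How high is the barrier at each level? And how far does each number stand from the one at the geometry's own level?

Unless something else is named, barriers are counted from the reactant at its lowest located minimum and given in electronic energy, in the gas phase, at B3LYP-D3(BJ)/def2-SVP. For the structures as they stand, the calculation comes to a 28.7 kcal/mol barrier in electronic energy above the reactant at its lowest located minimum at B3LYP-D3(BJ)/def2-SVP in the gas phase. Next on the board we write a 26.3 kcal/mol barrier in electronic energy above the reactant at its lowest located minimum at B3LYP-D3(BJ)/6-31G(d)//B3LYP-D3(BJ)/def2-SVP in the gas phase. Beneath that goes a 35.2 kcal/mol barrier in electronic energy above the reactant at its lowest located minimum at M06-2X/6-31G(d)//B3LYP-D3(BJ)/def2-SVP in the gas phase. The last line of this column carries a 30.1 kcal/mol barrier in electronic energy above the reactant at its lowest located minimum at PBE0-D3(BJ)/def2-TZVP//B3LYP-D3(BJ)/def2-SVP in the gas phase.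

Now the two ends of the path, reactant and product, in a second column. We begin it with a reaction energy of -12.2 kcal/mol in electronic energy between the reactant and the product, each at its lowest located minimum at B3LYP-D3(BJ)/def2-SVP in the gas phase. Below it stands a reaction energy of -13.3 kcal/mol in electronic energy between the reactant and the product, each at its lowest located minimum at B3LYP-D3(BJ)/6-31G(d)//B3LYP-D3(BJ)/def2-SVP in the gas phase. The next entry is a reaction energy of -12.9 kcal/mol in electronic energy between the reactant and the product, each at its lowest located minimum at M06-2X/6-31G(d)//B3LYP-D3(BJ)/def2-SVP in the gas phase. We close the column with a reaction energy of -12.7 kcal/mol in electronic energy between the reactant and the product, each at its lowest located minimum at PBE0-D3(BJ)/def2-TZVP//B3LYP-D3(BJ)/def2-SVP in the gas phase.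

Back to the barriers, for the second question, and we keep the order of the levels on the board. Starting from the top, going from B3LYP-D3(BJ)/def2-SVP to B3LYP-D3(BJ)/6-31G(d)//B3LYP-D3(BJ)/def2-SVP, in electronic energy in the gas phase, lowers the barrier, counted from the reactant at its lowest located minimum, by 2.4 kcal/mol. On the next line, going from B3LYP-D3(BJ)/def2-SVP to M06-2X/6-31G(d)//B3LYP-D3(BJ)/def2-SVP, in electronic energy in the gas phase, raises the barrier, counted from the reactant at its lowest located minimum, by 6.5 kcal/mol. And on the last line, going from B3LYP-D3(BJ)/def2-SVP to PBE0-D3(BJ)/def2-TZVP//B3LYP-D3(BJ)/def2-SVP, in electronic energy in the gas phase, raises the barrier, counted from the reactant at its lowest located minimum, by 1.4 kcal/mol.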